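Which groups sit on or next to the reacting atoms? The step as drawn is `O=[S:9]1(=O)[CH2:3][C:1](Cl)=[C:8](OC(F)(F)F)[CH2:7]1>>O=[S:9]=O.FC(F)(F)O[C:8]([C:1](Cl)=[CH2:3])=[CH2:7]`.

The step drawn here, read from left to right, is a cheletropic loss of sulfur dioxide from a 3-sulfolene to a diene.

What is the molecule on the left? It is a ring of five atoms. S9 closes the ring, carries two oxygen atoms and is bonded to the methylene carbons C3 and C7.

What stands next to those two methylene carbons? C3 is bonded to C1, which bears a chlorine atom. C7 is bonded to C8, which bears a trifluoromethoxy group. C1 and C8 share the double bond of the ring, and the two ends of that double bond carry different groups.

Which bonds are gone on the product side? C3-S9 breaks and C7-S9 breaks. S9 then stands apart with its two oxygen atoms as sulfur dioxide, a molecule of three atoms.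

Which bonds are new? No bond joins two atoms that were unbonded on the left. C3-C1 rises to a double bond, C8-C7 rises to a double bond, and C1-C8 drops to a single bond.

What is the other product? It is the diene, an open chain of four carbons that runs C3, C1, C8, C7, with C3 and C7 as its methylene ends.

The class is one in which one molecule becomes two; the geometries, the harmonic frequencies and the energies all come from one level, B3LYP-D3(BJ)/def2-SVP in the gas phase; each reaction energy is the difference between the separate, relaxed molecules of the two sides: what the product side has, less what the reactant side has.

The correction of this step is -3.5 kcal/mol: its reaction energy is 3.0 kcal/mol in electronic energy and -0.5 kcal/mol with zero-point energy.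

Every vibration keeps some energy even at absolute zero, its zero-point energy; two molecules made from one have fewer vibrations together than the one had.

Leaving the class aside and counting all 8,144 computed steps in which one molecule becomes two, none larger than 24 non-hydrogen atoms, the middle one of the corrections is -3.8 kcal/mol; four in five stay between -5.0 kcal/mol and -2.4 kcal/mol; for a step whose class is not counted, that gives: electronic reaction energy less 3.8 kcal/mol, margin 1.4 kcal/mol.

For the 493 steps counted in this class alone the correction has a median of -3.5 kcal/mol and spans -3.8 kcal/mol to -3.2 kcal/mol in four cases of five; the step told here stands inside that range.

Knowing the class sharpens the estimate: take 3.5 kcal/mol off the electronic reaction energy of a further step to reach the one with zero-point energy, margin 0.3 kcal/mol, that range's farthest reach from its median; both margins are on the correction between the two kinds of energy, neither on the level's own error.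

Here the rule by the count of molecules yields -0.8 kcal/mol and the calculation -0.5 kcal/mol: a gap of 0.3 kcal/mol, inside that rule's margin of 1.4 kcal/mol.

The class's rule on this step: 3.0 kcal/mol less 3.5 kcal/mol gives -0.5 kcal/mol, which is the computed value to the tenth; the nearer estimate is the class's. Oxidised sulfur needs a larger basis than def2-SVP. For steps of this kind the more reliable ωB97M-V/def2-TZVP puts the electronic reaction energy about 9 kcal/mol higher than B3LYP-D3(BJ)/def2-SVP does, which would make it about +12 kcal/mol for this step. With zero-point energy that makes about +8 kcal/mol, which is uphill, not downhill.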